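`[H]/N=[C:3](/N)[N:5](N)/[C:2](C)=[N:9]/C`

The forecaster thought of a shift on seeing the structures: it pictured C3 moving from one nitrogen to the other across the unit of N5, C2 and N9. That much can be read from the drawings. In the reactant `[H]/N=[C:3](/N)[N:5](N)/[C:2](C)=[N:9]/C` C3 hangs on N5, the nitrogen that also bears an amino group. In the product `[H]/N=[C:3](/N)[N:9](C)/[C:2](C)=[N:5]/N` C3 hangs on N9, the nitrogen that bears the methyl group. N5-C3 breaks and C3-N9 forms. C2-N9 drops to a single bond, and N5-C2 rises to a double bond. The reacting atoms C3, N5, C2 and N9 close a ring of four atoms at the transition state.

For the barrier, the forecaster reasoned that a ring this small would be costly, with C3 only partly bonded to both nitrogens on the way over. It thought the cost would be eased by the nitrogen groups on C3, which should steady a cation-like carbon as it detaches. It also reasoned that both N5 and N9 should act as good donors, so that the shift would have something of an addition and elimination at C3.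

For the look of the transition state, the forecaster argued that the exchange of groups between the two nitrogens should nearly cancel in energy. It inferred that a migration with so little driving force should have a central transition state. The forming and the breaking bond were expected to be stretched by like amounts. N5-C3 was guessed to be the slightly shorter of the two, since the forecaster thought the nitrogen with the amino group would hold on more tightly.

Now the calculated structure, geometry to begin with. N5-C3 starts from a normal bond: the optimised reactant has N5-C3 at 1.44 Å at the reactant end of the path. At the saddle point I note N5-C3 at 1.76 Å at the transition state. The forecast of 1.92 Å for N5-C3 came out 0.16 Å too long. The other side of the ring is the new bond, and the same structure shows C3-N9 at 1.70 Å. On this distance, the forecast of 1.96 Å for C3-N9 came out 0.26 Å too long. The guess that N5-C3 would be the slightly shorter of the two did not hold: C3-N9 is the shorter at the saddle point. For reference, the path ends with C3-N9 at 1.41 Å at the product end of the path.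

A note on definitions for the next lines: by bond order is meant the Wiberg bond order in the IAO basis, by charge the IAO charge, at B3LYP-D3(BJ)/def2-SVP. The ring at the saddle point has C3-N9 with a bond order of 0.61 at the transition state and N5-C3 with a bond order of 0.53. The two bonds to C2 come out as N5-C2 with a bond order of 1.42 and C2-N9 with a bond order of 1.40. As a share of the whole change, the two forming and breaking bonds have made 52% of their change in bond order on average. Where that puts the saddle point along the path: the blind forecast that the transition state would be central holds: the saddle point is central.

Energies come at the end. Convention for my notes: what follows is electronic energy at ωB97M-V/def2-TZVP on geometries from B3LYP-D3(BJ)/def2-SVP in the gas phase wherever nothing else is named, with each barrier counted from the minimum at the reactant end of the path. Between the two ends the calculation finds a -0.8 kcal/mol reaction energy in electronic energy between the minima at the two ends of the path at ωB97M-V/def2-TZVP//B3LYP-D3(BJ)/def2-SVP in the gas phase. Getting C3 across the ring costs a 42.2 kcal/mol barrier in electronic energy above the minimum at the reactant end of the path at ωB97M-V/def2-TZVP//B3LYP-D3(BJ)/def2-SVP in the gas phase. The blind forecast of 35.0 kcal/mol for the barrier in electronic energy above the minimum at the reactant end of the path at ωB97M-V/def2-TZVP//B3LYP-D3(BJ)/def2-SVP in the gas phase came out 7.2 kcal/mol too low.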